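Which bonds have to be made and which broken here? You find out by reading the atom labels on both sides of this reaction: `C/[N+:1]([O-:4])=[CH:7]/c1ccccc1Cl.C[C:8](C)=[S:9]>>C[N:1]1[O:4][C:8](C)(C)[S:9][C@@H:7]1c1ccccc1Cl`. The step drawn here, read from left to right, is a 1,3-dipolar cycloaddition of a nitrone to a thiocarbonyl group.

What do you have on the left? One molecule is the nitrone. Its N1 carries a methyl group and a formal positive charge, O4 is bonded to N1 and has a formal negative charge, and N1 is double-bonded to C7. C7 bears one hydrogen and a benzene ring with a chlorine on the ring carbon next to the point of attachment. The other molecule is the thiocarbonyl partner: C8 carries two methyl groups and a double bond to S9.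

And on the right? There you have a single molecule, a ring of five atoms, running N1, O4, C8, S9, C7 and back to N1. Look for what is new: C7-S9 is a new bond, and O4-C8 is a new bond. What has gone? No atom leaves a partner it had on the left. Instead, C7-N1 drops to a single bond, and S9-C8 drops to a single bond. The formal charges on N1 and O4 are gone as well. C8 now holds O4, S9 and two methyl groups. C7 holds S9, N1, the hydrogen and the chlorinated benzene ring, and the product is drawn with one defined configuration at C7.

The geometries come from B3LYP-D3(BJ)/def2-SVP and stay the same at both levels; the energies are electronic, in the gas phase; a reaction energy is the difference between the separate, relaxed molecules of the two sides. At B3LYP-D3(BJ)/def2-SVP this step's reaction energy is -22.6 kcal/mol; at B3LYP-D3(BJ)/def2-TZVP it is -16.5 kcal/mol: the reaction energy shifts by +6.1 kcal/mol. For this class (48 counted steps), the shift has a median of +5.4 kcal/mol, eight of ten from +4.3 kcal/mol to +6.8 kcal/mol; this step, one of those counted, lies inside that span. For a further step of this class, add 5.4 kcal/mol to its reaction energy at B3LYP-D3(BJ)/def2-SVP to estimate the one at B3LYP-D3(BJ)/def2-TZVP, usually to within 1.4 kcal/mol, that span's farthest reach from its median; what the margin covers is the shift's spread among the counted steps, not the error of either level. Applied to this step, the rule turns -22.6 kcal/mol into -17.2 kcal/mol (plus 5.4 kcal/mol), where B3LYP-D3(BJ)/def2-TZVP gives -16.5 kcal/mol; the two values lie 0.7 kcal/mol apart, inside the margin; taken over unchanged, the value at B3LYP-D3(BJ)/def2-SVP would lie 6.1 kcal/mol from the one at B3LYP-D3(BJ)/def2-TZVP.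

How often such an estimate holds was counted on some computed cases of the class; for further cases it may hold less often.

For steps of this kind the more reliable ωB97M-V/def2-TZVP puts the reaction energy about 10 kcal/mol lower than B3LYP-D3(BJ)/def2-TZVP does, which would make it about -26 kcal/mol for this step.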